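A: Start at the reactant end of the path, where every bond of the ring stands as drawn. The step is `CCC[c:1]1[n:9][n:2](C)[c:7](=O)[o:5]1>>CCC[C:1]#[N+:9][N-:2]C.O=[C:7]=[O:5]`
B: Name the ring atoms for me, and what hangs on them.
A: The ring has five atoms: C1, N9, N2, C7 and O5. C1 carries the propyl chain, N2 the methyl group, and C7 an oxygen outside the ring, doubly bonded. O5 links C7 back to C1, and N9 links C1 to N2.
B: What do we call this step?
A: The step drawn here, read from left to right, is a loss of carbon dioxide from a 1,3,4-oxadiazol-2(3H)-one to a nitrile imine.
B: Which bonds have to go, reading the two sides of the arrow?
A: Two bonds break, C1-O5 and N2-C7. That frees C7 with O5 and the outer oxygen as `O=[C:7]=[O:5]`. The remaining atoms stay joined as `CCC[C:1]#[N+:9][N-:2]C`, with C1 and N9 linked by a triple bond as drawn, a positive formal charge on N9 and a negative one on N2.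
B: Then let us walk the path with both bonds in view. What terms do we use?
A: For the energies, barriers are counted from the minimum at the reactant end of the path; unless something else is named they are given in electronic energy, in the gas phase, at B3LYP-D3(BJ)/def2-SVP. For the bonds, by bond order is meant the Wiberg bond order in the IAO basis, by charge the IAO charge.
B: Do C1-O5 and N2-C7 change together or one after the other?
A: Along the path C1-O5 changes before N2-C7.
B: At which points of the stretch does each of the two reach the middle of its change?
A: C1-O5 reaches half of its change at 24% of the stretch of the path in which the bonds change, and N2-C7 reaches half of its change at 56% of that stretch.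
B: Look at O5 and C1 on the way up. How far apart are they, and where does N2-C7 stand by then?
A: 25% into the stretch of the path in which the bonds change, the electronic energy at B3LYP-D3(BJ)/def2-SVP in the gas phase stands at 42.5 kcal/mol above the minimum at the reactant end of the path; C1-O5 is 2.00 Å long (bond order 0.52), N2-C7 is 1.47 Å long (0.93).
B: How high is the top of the climb?
A: The climb comes out as a barrier of 53.3 kcal/mol in electronic energy above the minimum at the reactant end of the path at B3LYP-D3(BJ)/def2-SVP in the gas phase. Beside it stands a barrier of 58.6 kcal/mol in electronic energy above the minimum at the reactant end of the path at ωB97M-V/def2-TZVP//B3LYP-D3(BJ)/def2-SVP in the gas phase.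
B: Where on the way does the transition state lie?
A: The transition state comes at 51% of the stretch of the path in which the bonds change.
B: How far have the bond changes come there?
A: Judged by how far the bond changes have come at the transition state, 68% on average (under 40% early, over 60% late), the transition state is late; the per cent of the stretch says where it lies on the way, which is another measure. The path runs in one stage.
B: Which of the two bonds is further along at that point?
A: At the transition state, C1-O5 is further along than N2-C7.
B: Now the far side of the top. Where do C1-O5 and N2-C7 stand at the next point?
A: 98% into the stretch of the path in which the bonds change, the electronic energy at B3LYP-D3(BJ)/def2-SVP in the gas phase stands at 47.7 kcal/mol above the minimum at the reactant end of the path; C1-O5 is 3.04 Å long (bond order 0.01), N2-C7 is 2.23 Å long (0.14). The point at 98% of that stretch is not the path's end: its energy stands 4.9 kcal/mol above the minimum at the product end of the path. The calculation gives a reaction energy in electronic energy between the minima at the two ends of the path at B3LYP-D3(BJ)/def2-SVP in the gas phase that comes to 42.8 kcal/mol.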